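In `CCC[C:6]#[C:7][CH2:8][N+:1](C)(C)[O-:5]>>CCC[C:6](=[C:7]=[CH2:8])[O:5][N:1](C)C`, C6-O5 forms and C8-N1 breaks. As drawn, from left to right, this step is a [2,3] shift of propargylamine N-oxides to O-allenyl hydroxylamines.

What stands at the reacting atoms of the reactant? N1 carries a formal positive charge, two methyl groups, O5 and the methylene carbon C8. O5 carries the formal negative charge and is bonded to N1 alone. C8 is joined to C7, and C7 is triple-bonded to C6, which bears a propyl chain and no hydrogen.

How are the two atoms of the new bond related as drawn? O5 and C6 stand at the two ends of one chain of five atoms: O5, N1, C8, C7, C6.

What is new in the product, `CCC[C:6](=[C:7]=[CH2:8])[O:5][N:1](C)C`? C7-C8 rises to a double bond and C6-C7 is drawn as a double bond, and C7 is now the middle carbon of an allene. C6 bears O5 beside its propyl chain, and C8 is a methylene end. O5 stands between C6 and N1, and both of these atoms are formally neutral.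

Barriers from the reactant at its lowest located minimum, in electronic energy, in the gas phase, on geometries optimised at B3LYP-D3(BJ)/def2-SVP.

-2.9 kcal/mol: by so much this step's barrier moves from M06-2X/def2-TZVP, 25.9 kcal/mol, to ωB97M-V/def2-TZVP, 23.0 kcal/mol. The moves of 36 steps computed alike in its class have the median -2.0 kcal/mol; between -2.7 kcal/mol and -1.0 kcal/mol fall eight of ten moves: this step lies under the lower end of that span. For a next step computed alike expect the barrier at ωB97M-V/def2-TZVP within 1.0 kcal/mol of its barrier at M06-2X/def2-TZVP plus the class's median: eight of ten or more of the steps counted came within the allowance. If nothing is added, this step's barrier at M06-2X/def2-TZVP is 2.9 kcal/mol off the one at ωB97M-V/def2-TZVP; the sum comes to 23.9 kcal/mol with the median, 0.9 kcal/mol away: within the allowance; that allowance is the span's longer side from the median: a step can lie beyond the end nearer the median and within the allowance. None of the 36 steps counted is this step.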